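Which bonds are made and broken in `C[C:1](C)=[O+:6][O-:2].Fc1cc(F)cc(C[SH:7])c1>>C[C:1](C)([O:6][OH:2])[S:7]Cc1cc(F)cc(F)c1`, and what stands at the reacting atoms on each side?

C1-S7 forms, O2-H7 forms and S7-H7 breaks. As drawn, from left to right, this step is an addition of the S-H bond of a single thiol molecule across a carbonyl oxide, computed in the gas phase.

On the left stand two molecules. The carbonyl oxide `C[C:1](C)=[O+:6][O-:2]` is a chain of three heavy atoms, C1, O6 and O2: C1 carries two methyl groups and a double bond to O6, O6 bears a formal positive charge, and the terminal O2 bears a formal negative charge. The thiol `Fc1cc(F)cc(C[SH:7])c1` has a six-membered carbon ring with two fluorine atoms, each meta to the ring carbon that bears a methylene group. The methylene carbon is bonded to S7, and S7 carries H7.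

On the right stands one molecule, `C[C:1](C)([O:6][OH:2])[S:7]Cc1cc(F)cc(F)c1`. In it, C1 carries four single bonds: to the two methyl carbons, to O6 and to S7. C1-O6 drops to a single bond, and the formal charges on O6 and O2 are gone. H7 passes from S7 to O2. O6 and O2 form a hydroperoxide group on C1, with H7 at its end on O2. O6 and S7 stand geminal on C1. S7 has two carbon neighbours, C1 and the methylene carbon, and is the sulfur of a thioether.

By reaction energy is meant the difference between the separate, relaxed molecules of the two sides; one set of geometries, optimised at B3LYP-D3(BJ)/def2-SVP, serves both levels; the comparison is of electronic energies in the gas phase. The reaction energy of this step is -44.2 kcal/mol at M06-2X/def2-TZVP, -43.3 kcal/mol at ωB97M-V/def2-TZVP; the shift is +0.9 kcal/mol. For this class (92 counted steps), the same change of level shifts the reaction energy by +0.9 kcal/mol in the median, by +0.7 kcal/mol to +1.2 kcal/mol in eight of ten; among those counted, this step lies inside that span. For a further step of this class, add 0.9 kcal/mol to the value at M06-2X/def2-TZVP, and the result estimates that step's reaction energy at ωB97M-V/def2-TZVP; 0.3 kcal/mol is the margin (how far that span reaches from its median); what the margin covers is the shift's spread among the counted steps, not the error of either level. On this step -44.2 kcal/mol plus 0.9 kcal/mol gives -43.3 kcal/mol, which is the value computed at ωB97M-V/def2-TZVP to the tenth; if the 0.9 kcal/mol is left out, the gap comes to 0.9 kcal/mol.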